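Question: for the addition of `C=CO` to `C=CN=C=N` that gives `[H]/N=C(/N=C\C)C(=C)O`, estimate the barrier, the lengths of the changing bonds at the saddle point and the position of the saddle point, then check each estimate against the calculation.

The forecaster thought at once of a group transfer of the ene type. It reasoned that the enol partner would supply both pieces of the change. To the forecaster the hydrogen on the enol carbon was vinylic, and it expected such a hydrogen to be bound more tightly than an allylic one. The forecaster concluded that this would add to the cost of an ordinary reaction of this type. It thought that the hydroxyl group should help somewhat, since its lone pair would raise the electron density of the enol. The forecaster judged the central carbon of the cumulated unit to be electrophilic and expected it to be a willing acceptor. Weighing the two sides, the forecaster guessed its value for the barrier. For the geometry the forecaster pictured the new carbon-carbon bond as still long. It expected the bond to hydrogen to be stretched beyond its normal length but not yet transferred to the other carbon. The forecaster reasoned that the release of energy should keep the transition state from being late. It argued that the strength of the vinylic bond to hydrogen would keep it from being early, so it guessed a central one.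

Now the structures as drawn, in the labelled reaction `N=[C:6]=[N:5][CH:8]=[CH2:1].C=[CH:7]O>>[H]/N=[C:6](/[N:5]=[CH:8]\[CH3:1])[C:7](=C)O`. In the reactants H7 sits on C7, the carbon of `C=[CH:7]O` that also bears the hydroxyl group. C6 is the middle carbon of the cumulated unit in `N=[C:6]=[N:5][CH:8]=[CH2:1]`, N5 joins it to C8, and C1 is the methylene end of the vinyl group. In the product C6-C7 forms, C1-H7 forms and C7-H7 breaks. C6-N5 drops to a single bond, C8-N5 rises to a double bond, and C1-C8 drops to a single bond. The reacting atoms form a ring of six atoms at the transition state: C7, H7, C1, C8, N5 and C6.

The RGD1 data set reports no path followed from this saddle point at a DFT level; it assigned the saddle point to this reaction with a trained classifier. The saddle point and the energies are the set's: electronic energies at B3LYP-D3/TZVP in the gas phase, each side as the set optimised it, each molecule on its own. Ours, at B3LYP-D3(BJ)/def2-SVP on the set's geometries, are the bond orders (Wiberg, IAO basis) and the IAO charges.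

The optimised saddle point has a C6-C7 distance of 1.82 Å at the transition state. On this carbon-carbon contact, the forecast of 2.15 Å for C6-C7 came out 0.33 Å too long. The hydrogen comes next, and the same geometry shows a C7-H7 distance of 1.26 Å. The forecast of 1.38 Å for C7-H7 came out 0.12 Å too long, which counts as a hit. On the other side of H7 stands a C1-H7 distance of 1.60 Å.

The bond orders describe the same picture in another measure. They show C6-C7 with a bond order of 0.56, C7-H7 with a bond order of 0.58 and C1-H7 with a bond order of 0.30. Around the rest of the ring the computed values are C6-N5 with a bond order of 1.36, C8-N5 with a bond order of 1.48 and C1-C8 with a bond order of 1.40. Expressed as shares of each bond's change between reactant and product: C6-C7 has made 57% of its change in bond order, C7-H7 has made 39% of its change in bond order, and C1-H7 has made 32% of its change in bond order. C6-C7 is further along than C7-H7 at the transition state, and C6-C7 is further along than C1-H7 at the transition state. Over the set, the three forming and breaking bonds have made 42% of their change in bond order on average at the transition state. As to where the saddle point lies between the two sides, the blind forecast that the transition state would be central holds: this is a central transition state.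

The energies remain. The product side comes out with a reaction energy of -20.6 kcal/mol. For the back reaction the calculation gives a reverse barrier of 61.5 kcal/mol above the product. In the forward direction the saddle point stands at a barrier above the separate reactants that comes to 40.9 kcal/mol. Against that value, the blind forecast of 36.0 kcal/mol for the barrier came out 4.9 kcal/mol too low.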